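`COc1ccccc1S[C:7]([O:8][CH2:2][CH:3]=[CH2:4])=[S:5]>>COc1ccccc1S[C:7](=[O:8])[S:5][CH2:4][CH:3]=[CH2:2]`

`COC(=O)c1ccc(S[C:7]([O:8][CH2:2][CH:3]=[CH2:4])=[S:5])cc1>>COC(=O)c1ccc(S[C:7](=[O:8])[S:5][CH2:4][CH:3]=[CH2:2])cc1`

Read from left to right, both reactions drawn here are of one class: each is a [3,3] rearrangement of an O-allylic thiono compound to the S-allylic thiolo compound, drawn as one step.

The single change between the two structures lies on the benzene ring: the 2-methoxyphenyl member carries a methoxy group on the ring carbon next to the one bonded to sulfur, and the 4-(methoxycarbonyl)phenyl member carries a methyl ester group on the ring carbon opposite that one. The rest of the drawing is shared. Each molecule is a dithiocarbonate: the central carbon C7 has a double bond to S5, a single bond to O8 and a single bond to the sulfur of the aryl thio group. O8 holds the allyl chain, with C2 as the methylene carbon on oxygen, C3 as the middle carbon and C4 as the terminal alkene carbon.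

In both reactions S5-C4 forms and O8-C2 breaks. In the same step C7-O8 rises to a double bond, S5-C7 drops to a single bond, C2-C3 rises to a double bond and C3-C4 drops to a single bond. The reacting atoms form a ring of six atoms, a boat at the transition state. The changed group stands outside that ring and further off: the aryl sulfur is bonded to C7, the benzene ring to that sulfur, and the group to the benzene ring.

In each product C7 is a carbonyl carbon bonded to O8, S5 and the aryl sulfur. S5 carries the allyl chain through C4, and the alkene lies between C2 and C3. The benzene ring and its group stay as drawn in the reactant.

Which barrier is the lower is said only for gaps over 1.0 kcal/mol; electronic energy and the gas phase hold for every barrier here; the energies at both levels rest on the geometries optimised at B3LYP-D3(BJ)/def2-SVP; a barrier means, for both members, the height above the reactant at its lowest located minimum.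

For the 2-methoxyphenyl member the barrier at B3LYP/def2-SVP is 27.4 kcal/mol, for the 4-(methoxycarbonyl)phenyl member it is 26.3 kcal/mol; the gap is 1.1 kcal/mol, and the lower barrier is the 4-(methoxycarbonyl)phenyl member's.

The 2-methoxyphenyl member's barrier stands at 25.7 kcal/mol and the 4-(methoxycarbonyl)phenyl member's at 25.7 kcal/mol at B3LYP-D3(BJ)/def2-SVP: the two are the same to the tenth, too close to call.

Going from B3LYP/def2-SVP to B3LYP-D3(BJ)/def2-SVP, the barrier of the 2-methoxyphenyl member moves by -1.7 kcal/mol, that of the 4-(methoxycarbonyl)phenyl member by -0.6 kcal/mol; taken as the 4-(methoxycarbonyl)phenyl member's barrier less the 2-methoxyphenyl member's, the gap is -1.1 kcal/mol at B3LYP/def2-SVP and 0.0 kcal/mol at B3LYP-D3(BJ)/def2-SVP, a move of 1.1 kcal/mol.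

Among 143 counted pairs that 121 reactions of the class form, a barrier's move has a median size of 2.5 kcal/mol, a gap's move one of 0.8 kcal/mol, and eight of ten gaps move by no more than 1.6 kcal/mol; the order that is called at B3LYP/def2-SVP, in 77 pairs, stands at B3LYP-D3(BJ)/def2-SVP in 55, is turned round in 3 and is too close to call in 19; this pair is one of those counted.

For a further pair of this class, carry the gap over from B3LYP/def2-SVP to B3LYP-D3(BJ)/def2-SVP unchanged and allow 1.6 kcal/mol, which covers eight cases of ten; against a gap's 0.8 kcal/mol, a barrier's own median move is 2.5 kcal/mol: twice as much or more; these numbers leave aside how near either level comes to the truth.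

This pair's gap moves by 1.1 kcal/mol, within the 1.6 kcal/mol that eight of ten keep; the pair's order, called at B3LYP/def2-SVP, comes too close to call at B3LYP-D3(BJ)/def2-SVP.

How often such an estimate holds was counted on some computed cases of the class; for further cases it may hold less often.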